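`COC(=O)[C:1]1=[C:9](C(F)(F)F)[CH2:8][S:5](=O)(=O)[CH2:4]1>>COC(=O)[C:1]([C:9](C(F)(F)F)=[CH2:8])=[CH2:4].O=[S:5]=O`

`CCC[C:1]1=[C:9](C(F)(F)F)[CH2:8][S:5](=O)(=O)[CH2:4]1>>CCC[C:1]([C:9](C(F)(F)F)=[CH2:8])=[CH2:4].O=[S:5]=O`

Read from left to right, both reactions drawn here are of one class: each is a cheletropic loss of sulfur dioxide from a 3-sulfolene to a diene.

One change between the two structures: the group on C1. The methoxycarbonyl member has a methyl ester attached there through its carbonyl carbon, and the propyl member has a straight propyl chain. Everything else in the drawings is the same.

Each reactant is a five-membered cyclic sulfone. Going round the ring: C1, C9, C8, S5, C4, back to C1. C1 and C9 are the doubly bonded pair, C9 carries a trifluoromethyl group, C8 and C4 are the methylene carbons on either side of S5, and S5 holds two oxygens.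

Bond changes, the same for both members: C8-S5 breaks and C4-S5 breaks, and no new bond is drawn between separate atoms. C8-C9 rises to a double bond, C1-C4 rises to a double bond, and C9-C1 drops to a single bond.

Position of the changed group: it sits on C1, directly next to C4, the carbon that loses its bond to S5. C1 has no bond to sulfur itself, but it is an end of both C1-C4 and C9-C1.

Products: sulfur dioxide, which is S5 with its two oxygens, and an open-chain diene in which C4 and C8 are terminal methylene ends and C9-C1 links the two double bonds. The methoxycarbonyl member's diene has the ester on C1, and the propyl member's has the propyl chain there.

At 1.0 kcal/mol or less a gap counts as too close to call; the level and the medium stay the same throughout: B3LYP-D3(BJ)/def2-SVP, in the gas phase; the zero of both barriers is the reactant at its lowest located minimum; no structure is optimised anew for the other kind of energy: geometries and harmonic frequencies are those of B3LYP-D3(BJ)/def2-SVP; for the free energies every molecule counts as an ideal gas at 1 atm and 298.15 K.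

In electronic energy the calculation gives 19.7 kcal/mol for the methoxycarbonyl member and 21.3 kcal/mol for the propyl member: the two lie 1.6 kcal/mol apart, and the methoxycarbonyl member has the lower barrier.

In free energy the barrier is 17.5 kcal/mol for the methoxycarbonyl member and 18.7 kcal/mol for the propyl member; the methoxycarbonyl member's is the lower by 1.2 kcal/mol.

The barriers move by -2.2 kcal/mol for the methoxycarbonyl member and by -2.6 kcal/mol for the propyl member between electronic energy and free energy; the gap, the propyl member's barrier less the methoxycarbonyl member's, goes from +1.6 kcal/mol to +1.2 kcal/mol: a move of 0.4 kcal/mol.

Across 397 counted pairs of 293 reactions in this class, a gap moves by 0.4 kcal/mol in the median where a barrier moves by 2.5 kcal/mol (sizes alone), and by 1.2 kcal/mol or less in eight pairs of ten; counted over the 225 pairs whose gap is called in electronic energy: the same order in free energy in 179, the other order in none, too close to call in 46; the count holds this pair too.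

When a further pair of the class is taken up, what the gap is in electronic energy serves as the estimate in free energy, and 1.2 kcal/mol is what eight of ten keep within; a single barrier is another matter: its median move, 2.5 kcal/mol, is at least twice the gap's, 0.4 kcal/mol; how true the harmonic treatment is lies outside these numbers.

This pair's own move of the gap, 0.4 kcal/mol, lies within the 1.2 kcal/mol of eight in ten; and the order stands: the lower barrier is the methoxycarbonyl member's in electronic energy and in free energy.

How often such an estimate holds was counted on some computed cases of the class; for further cases it may hold less often.

Outside that comparison, on the same geometries, the more reliable ωB97M-V/def2-TZVP gives electronic barriers of 33.2 kcal/mol for the methoxycarbonyl member and 35.0 kcal/mol for the propyl member.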